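Let us put on the board what the forecaster could see, and what not. It had the structures, the list of bonds that change, the level and the medium. It had no number from the calculation.

The starting molecule is `N[C@H:3]([CH:8]=O)[CH:6](O)[OH:1]`. C3 carries an amino group, the aldehyde carbon C8, and C6, which bears two hydroxyl groups. One of those hydroxyl oxygens is O1. In the step, C8-O1 forms, C3-C8 breaks and C6-O1 breaks. What leaves is `O=[CH:8][OH:1]`, and what remains is `N/[CH:3]=[CH:6]\O`. The reacting atoms C3, C8, O1 and C6 close a ring of four atoms at the transition state.

Now the reasoning from the structures alone. The forecaster reasoned that a ring of four atoms offers no comfortable cyclic geometry, so that the step should be costly in the gas phase. It expected the substituents to soften this. The forecaster thought that the amino group on C3 would push electrons toward C6 while the bond to C8 weakens. It reasoned that the aldehyde carbon would accept O1 in the manner of an addition to a carbonyl group. The forecaster held that the second hydroxyl group on C6 would steady the positive character left there by the departing oxygen. From this push and pull it expected a barrier below that of a purely hydrocarbon cleavage of the same shape. On geometry, the forecaster argued that the oxygen transfer should run slightly ahead of the carbon-carbon cleavage, since addition to an aldehyde was thought to be easy. It therefore expected the forming bond to be somewhat shorter than the stretched carbon-carbon bond. The forecaster pictured both bonds about midway between bonded and broken, and so it expected a central transition state.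

We turn to the calculation, geometry first. The saddle point shows C8-O1 at 1.58 Å and C3-C8 at 1.65 Å and C6-O1 at 2.06 Å at the transition state. For reference, the calculation gives C3-C8 measuring 1.52 Å at the reactant end of the path and C6-O1 measuring 1.41 Å. To say how far each bond has come we need a convention: charges are IAO charges and bond orders are Wiberg bond orders in the IAO basis, at B3LYP-D3(BJ)/def2-SVP. By that measure C8-O1 stands at 56% of its change in bond order at the transition state, and C3-C8 stands at 19% of its change in bond order. For the departing oxygen, C6-O1 stands at 73% of its change in bond order. As for the sequence, along the path C8-O1 changes before C3-C8, and along the path C3-C8 lags behind C6-O1. The calculation also finds that the path runs in one stage, with a synchronicity of 0.70 at the transition state.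

How high is the saddle point? One convention before the energies: barriers are counted from the minimum at the reactant end of the path; unless something else is named they are given in electronic energy, in the gas phase, at ωB97M-V/def2-TZVP//B3LYP-D3(BJ)/def2-SVP. The calculation gives a 48.5 kcal/mol barrier in electronic energy above the minimum at the reactant end of the path at ωB97M-V/def2-TZVP//B3LYP-D3(BJ)/def2-SVP in the gas phase. Across the methods, the same saddle point gives a barrier in electronic energy above the minimum at the reactant end of the path in the gas phase of 44.4 kcal/mol at B3LYP-D3(BJ)/def2-SVP, 51.7 kcal/mol at M06-2X/def2-TZVP and 48.5 kcal/mol at ωB97M-V/def2-TZVP. Between the two ends the calculation gives a reaction energy of 0.0 kcal/mol in electronic energy between the minima at the two ends of the path at ωB97M-V/def2-TZVP//B3LYP-D3(BJ)/def2-SVP in the gas phase.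

Now the verdicts, item by item. On the height: the blind forecast of 42.0 kcal/mol for the barrier in electronic energy above the minimum at the reactant end of the path at ωB97M-V/def2-TZVP//B3LYP-D3(BJ)/def2-SVP in the gas phase came out 6.5 kcal/mol too low. On the new bond to oxygen: the blind forecast of 1.95 Å for C8-O1 at the transition state came out 0.37 Å too long. On the carbon-carbon bond: the forecast of 2.10 Å for C3-C8 came out 0.45 Å too long. On the place of the saddle point along the path: the blind forecast that the transition state would be central holds: this is a central transition state.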